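`CO[CH:8]=[C:6]=O.C[C:7](Cl)=[C:2]=O`

Which bonds change between the two ketenes of this step, and what barrier does the calculation give for it? Methoxyketene carries a methoxy group and a hydrogen on its terminal carbon, C8, which is joined to the central carbon C6, and C6 bears the ketene oxygen. Chloro(methyl)ketene carries a methyl group and a chlorine on its terminal carbon, C7, which is joined to the central carbon C2, and C2 bears the other ketene oxygen. The reaction as drawn is `CO[CH:8]=[C:6]=O.C[C:7](Cl)=[C:2]=O>>CO[C@H:8]1[C:6](=O)[C@@:7](C)(Cl)[C:2]1=O`. As drawn, from left to right, this step is a [2+2] cycloaddition of two ketenes to a cyclobutane-1,3-dione.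

Each ketene brings a cumulated chain of three atoms: terminal carbon, central carbon, oxygen. Two bonds form, and each joins the terminal carbon of one ketene to the central carbon of the other. C8-C2 links the methoxy-bearing carbon to the central carbon of chloro(methyl)ketene. C6-C7 links the central carbon of methoxyketene to the carbon that bears the methyl group and the chlorine. C8-C6 drops to a single bond, and C7-C2 drops to a single bond. The double bonds to oxygen at C6 and C2 stand on both sides of the arrow. The new ring has four carbons in the order C8, C6, C7, C2, with its two carbonyl carbons alternating with C8 and C7. C8 now bears the hydrogen and the methoxy group, C7 the methyl group and the chlorine, and each is a stereocentre as drawn.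

Both barriers are electronic energies in the gas phase, counted from the separated molecules, on geometries from B3LYP-D3(BJ)/def2-SVP. This step's barrier is 4.3 kcal/mol at B3LYP-D3(BJ)/def2-SVP and 9.2 kcal/mol at ωB97M-V/def2-TZVP: it moves by +4.9 kcal/mol. The 99 steps of its class computed alike show +4.6 kcal/mol in the median for that change, eight of ten between +3.6 kcal/mol and +5.9 kcal/mol: this step lies inside that span. Add the class's median to a barrier at B3LYP-D3(BJ)/def2-SVP: in eight of ten or more of these steps the sum lay within 1.3 kcal/mol of the barrier at ωB97M-V/def2-TZVP; on a next step of the class allow for as much. This step's own sum, 8.9 kcal/mol, misses its barrier at ωB97M-V/def2-TZVP by 0.3 kcal/mol: within the allowance.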